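`[NH:6]=[NH:4].C[C:3](C1CCC1)=[O:8]`

Let me read the structures. C3 carries a methyl group and a cyclobutyl group, and a double bond joins it to O8. The cyclobutyl ring is drawn with four carbons. H6 is on N6. H4 is on N4. A double bond joins N6 and N4. The reaction as drawn: `[NH:6]=[NH:4].C[C:3](C1CCC1)=[O:8]>>C[C@H:3](C1CCC1)[OH:8].[N:6]#[N:4]`. As drawn, from left to right, this step is a transfer of two hydrogens from cis-diimide to a carbonyl group. I list the changes. H6-C3 forms. H4-O8 forms. H6-N6 breaks. N4-H4 breaks. N6-N4 rises to a triple bond. C3-O8 drops to a single bond.

I set the forecaster's view down before any number. The forecaster reasoned that the two alkyl groups on C3 would make it less eager to take up H6. The forecaster argued that the strong carbon-oxygen double bond would make the transfer to carbon the hard part. It thought that forming dinitrogen would pull the barrier down. The forecaster concluded with a single figure for the barrier from these arguments. The forecaster reasoned that N4-H4 would change before H6-N6. It argued that the contact of H4 with O8 would start that transfer and would make C3 readier for H6. The forecaster expected a central transition state, since the bonds to nitrogen would have to stretch before C3 could accept H6. It reasoned that one transition state with no hidden intermediate would mean one stage.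

Now I turn to the calculation. I fix my measures. Barriers are counted from the complex of the two partners; unless something else is named they are given in electronic energy, in the gas phase, at B3LYP-D3(BJ)/def2-SVP. By bond order is meant the Wiberg bond order in the IAO basis.

I look at H6 and H4. 25% into the stretch of the path in which the bonds change, the electronic energy at B3LYP-D3(BJ)/def2-SVP in the gas phase stands at 2.8 kcal/mol above the complex of the two partners; H6-C3 is 1.68 Å long (bond order 0.15), H4-O8 is 1.49 Å long (0.19), H6-N6 is 1.11 Å long (0.76), N4-H4 is 1.09 Å long (0.71). Where does the transition state lie? The transition state lies at 31% of the stretch of the path in which the bonds change. How high is that point? I find a barrier of 10.1 kcal/mol in electronic energy above the complex of the two partners at ωB97M-V/def2-TZVP//B3LYP-D3(BJ)/def2-SVP in the gas phase. Beside it stands a barrier of 3.4 kcal/mol in electronic energy above the complex of the two partners at B3LYP-D3(BJ)/def2-SVP in the gas phase. The blind forecast of 30.0 kcal/mol for the barrier in electronic energy above the complex of the two partners at B3LYP-D3(BJ)/def2-SVP in the gas phase lies 26.6 kcal/mol over the calculated value. On its place along the path: the blind forecast that the transition state would be central does not hold: the four forming and breaking bonds have made 25% of their change in bond order at the transition state, on average: by that measure (under 40% early, over 60% late) it is early; where it lies on the way, in per cent of the stretch, is another measure.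

Do the bonds at H6 and H4 change together or one after the other? The blind forecast that N4-H4 would change before H6-N6 along the path does not hold: along the path N4-H4 and H6-N6 change together. Along the path H4-O8 and H6-C3 change together. As for the shape of the path, the blind forecast that the path would run in one stage holds: along the path the bonds change in one stage.

Then I return to H6 and H4. 78% into the stretch of the path in which the bonds change, the electronic energy at B3LYP-D3(BJ)/def2-SVP in the gas phase stands at 39.9 kcal/mol below the complex of the two partners; H6-C3 is 1.09 Å long (bond order 0.85), H4-O8 is 0.97 Å long (0.80), H6-N6 is 1.74 Å long (0.07), N4-H4 is 1.79 Å long (0.08). At 78% of that stretch the path is not yet at its end: the energy there lies 15.2 kcal/mol above the minimum at the product end of the path. The calculation gives a -55.1 kcal/mol reaction energy in electronic energy between the minima at the two ends of the path at B3LYP-D3(BJ)/def2-SVP in the gas phase.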